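Starting from the drawing: `C[C:8](=[O:2])[C:7](c1cccnc1)=[C:1]=[O:3].[CH:10]#[CH:6]>>C[c:8]1[o:2][cH:10][cH:6][c:1](=[O:3])[c:7]1-c1cccnc1`. C8 carries the methyl group and is double-bonded to O2. C7 carries the pyridyl ring and is bonded to both C8 and the ketene carbon C1. C1 is double-bonded to O3. Acetylene brings C6 and C10, each with only a hydrogen on it. Two bonds form: O2-C10 and C1-C6. The drawn product has a six-membered ring holding one oxygen. As drawn, from left to right, this step is a [4+2] cycloaddition of an alpha-oxoketene with an alkyne to a 4H-pyran-4-one.

The forecaster reasoned that acetylene is a poor partner because its pi bonds are tightly held and it is unpolarized. The barrier should stand appreciably above that of an activated alkene. The forecaster judged that the methyl group on C8 and the pyridyl group on C7 would roughly cancel. The forecaster expected a strongly negative reaction energy. It reasoned that two pi bonds would be traded for two sigma bonds. It judged the loss of acetylene's high energy content to be the main contribution. The conjugated ring with its flanking groups should add further stabilization.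

Now the height itself. For what comes next, energies are given in electronic energy at ωB97M-V/def2-TZVP//B3LYP-D3(BJ)/def2-SVP in the gas phase, unless something else is named, and a barrier is counted from the separated molecules. The calculation finds a barrier of 23.4 kcal/mol in electronic energy above the separated molecules at ωB97M-V/def2-TZVP//B3LYP-D3(BJ)/def2-SVP in the gas phase. As to that climb, the blind forecast of 27.0 kcal/mol for the barrier in electronic energy above the separated molecules at ωB97M-V/def2-TZVP//B3LYP-D3(BJ)/def2-SVP in the gas phase was 3.6 kcal/mol too high.

The same saddle point can be counted from a second zero. Start the count at the complex and the step has a barrier of 26.9 kcal/mol in electronic energy above the complex of the two partners at ωB97M-V/def2-TZVP//B3LYP-D3(BJ)/def2-SVP in the gas phase. At the geometry's own level the two zeros compare directly: counted from the complex of the two partners the barrier in electronic energy at B3LYP-D3(BJ)/def2-SVP in the gas phase is 3.7 kcal/mol higher than counted from the separated molecules. Keep basis-set superposition in mind: with a double-zeta basis, partners that sit close use each other's basis functions, so the complex and the saddle point both come out a few kcal/mol too low relative to the separated molecules.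

What does the method do to the height? Keeping the structures of the saddle point and of the minima on both sides as B3LYP-D3(BJ)/def2-SVP gave them, the barrier in electronic energy above the separated molecules in the gas phase is 17.2 kcal/mol at B3LYP-D3(BJ)/def2-SVP, 15.1 kcal/mol at B3LYP-D3(BJ)/6-31G(d), 20.0 kcal/mol at B3LYP-D3(BJ)/def2-TZVP, 20.8 kcal/mol at M06-2X/6-31G(d) and 23.4 kcal/mol at ωB97M-V/def2-TZVP. Taking each change on its own, in electronic energy in the gas phase, the change from B3LYP-D3(BJ)/def2-SVP to B3LYP-D3(BJ)/6-31G(d)//B3LYP-D3(BJ)/def2-SVP lowers the barrier, counted from the separated molecules, by 2.1 kcal/mol. Next, in electronic energy in the gas phase, the change from B3LYP-D3(BJ)/def2-SVP to B3LYP-D3(BJ)/def2-TZVP//B3LYP-D3(BJ)/def2-SVP raises the barrier, counted from the separated molecules, by 2.8 kcal/mol. With the second functional, in electronic energy in the gas phase, the change from B3LYP-D3(BJ)/def2-SVP to M06-2X/6-31G(d)//B3LYP-D3(BJ)/def2-SVP raises the barrier, counted from the separated molecules, by 3.6 kcal/mol.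

The continuum media come last. Acetonitrile appears in two models: going from the gas phase to a conductor-like polarizable continuum model of acetonitrile at B3LYP-D3(BJ)/def2-SVP, in electronic energy, raises the barrier, counted from the separated molecules, by 2.4 kcal/mol, and going from the gas phase to the SMD (solvation model based on density) continuum model of acetonitrile at B3LYP-D3(BJ)/def2-SVP, in electronic energy, raises the barrier, counted from the separated molecules, by 2.2 kcal/mol. Toluene appears in the same two: going from the gas phase to a conductor-like polarizable continuum model of toluene at B3LYP-D3(BJ)/def2-SVP, in electronic energy, raises the barrier, counted from the separated molecules, by 1.3 kcal/mol, and going from the gas phase to the SMD (solvation model based on density) continuum model of toluene at B3LYP-D3(BJ)/def2-SVP, in electronic energy, raises the barrier, counted from the separated molecules, by 1.1 kcal/mol.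

That leaves where the step leads. The step has a -56.5 kcal/mol reaction energy in electronic energy between the minima at the two ends of the path at ωB97M-V/def2-TZVP//B3LYP-D3(BJ)/def2-SVP in the gas phase. The step also has a -62.7 kcal/mol reaction energy in electronic energy between the minima at the two ends of the path at B3LYP-D3(BJ)/def2-SVP in the gas phase. The two sides show a -60.1 kcal/mol reaction energy in electronic energy between the separate, relaxed molecules of the two sides at ωB97M-V/def2-TZVP//B3LYP-D3(BJ)/def2-SVP in the gas phase. The blind forecast of -57.0 kcal/mol for the reaction energy in electronic energy between the separate, relaxed molecules of the two sides at ωB97M-V/def2-TZVP//B3LYP-D3(BJ)/def2-SVP in the gas phase was 3.1 kcal/mol too high.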